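`CS[C:9]1=[CH:7][C@@:11]2(F)[C:8](=O)[O:3][C@@H:4]1[CH:5]=[CH:1]2`

C11 carries the fluorine and is bonded to the carbonyl carbon C8. C4 carries a hydrogen and the lactone oxygen O3. Next to C4 sits C9 with the methylthio group, and C9 is double-bonded to C7, while the other ring double bond is C1=C5. The step as drawn: `CS[C:9]1=[CH:7][C@@:11]2(F)[C:8](=O)[O:3][C@@H:4]1[CH:5]=[CH:1]2>>O=[C:8]=[O:3].CS[c:9]1[cH:4][cH:5][cH:1][c:11](F)[cH:7]1`.

As drawn, from left to right, this step is a retro-Diels-Alder loss of carbon dioxide from the bicyclic adduct of a 2-pyrone and an alkyne.

Two bonds break, C11-C8 and C4-O3. The six carbons C9, C7, C11, C1, C5 and C4 end as the aromatic ring of the fluoro thioether, and C8 leaves with its two oxygens as carbon dioxide.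

The forecaster reasoned that both bonds would have to stretch considerably before the carbon ring could feel any aromatic gain. The forecaster judged the transition state to be central. The forecaster argued that C4-O3 would be the more polar bond and the more readily stretched. It mistakenly expected a sulfur lone pair near C4 to stabilise partial positive character there as O3 pulled electron density away; with the sulfur on C9, that lone pair donates by resonance to C7, not to C4. The forecaster thought fluorine would make C11 a poor site for positive character. The forecaster concluded that C4-O3 would change before C11-C8. It expected both changes in one stage with no intermediate. The forecaster reasoned from the bicyclic framework and the aromatic payoff to a figure for the barrier.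

Conventions for these notes: what follows is electronic energy at B3LYP-D3(BJ)/def2-SVP in the gas phase wherever nothing else is named, with each barrier counted from the minimum at the reactant end of the path. The charges are IAO charges and the bond orders are of Wiberg's kind, in the IAO basis.

Keep an eye on C11-C8 and C4-O3: 23% into the stretch of the path in which the bonds change, the electronic energy at B3LYP-D3(BJ)/def2-SVP in the gas phase stands at 13.2 kcal/mol above the minimum at the reactant end of the path; C11-C8 is 1.69 Å long (bond order 0.72), C4-O3 is 1.79 Å long (0.63).

Where does the transition state lie? The transition state comes at 35% of the stretch of the path in which the bonds change. The blind forecast that the transition state would be central does not hold: judged by how far the bond changes have come, the transition state is early.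

How high is it? The calculation gives a barrier of 20.8 kcal/mol in electronic energy above the minimum at the reactant end of the path at ωB97M-V/def2-TZVP//B3LYP-D3(BJ)/def2-SVP in the gas phase. The path itself has a barrier of 15.7 kcal/mol in electronic energy above the minimum at the reactant end of the path at B3LYP-D3(BJ)/def2-SVP in the gas phase. The blind forecast of 29.0 kcal/mol for the barrier in electronic energy above the minimum at the reactant end of the path at B3LYP-D3(BJ)/def2-SVP in the gas phase lies 13.3 kcal/mol over the calculated value.

Do C4-O3 and C11-C8 change together or one after the other? C4-O3 reaches half of its change at 37% of the stretch of the path in which the bonds change, and C11-C8 reaches half of its change at 48% of that stretch. At the transition state, C11-C8 is less advanced than C4-O3. On the sequence, the blind forecast that C4-O3 would change before C11-C8 along the path has the numbers leaning in its favour: they put C4-O3 ahead, though not by enough on every measure for a firm call. The forecast that the path would run in one stage holds: along the path the bonds change in one stage.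

Beyond the saddle point, C4-O3 and C11-C8 again: 48% into the stretch of the path in which the bonds change, the electronic energy at B3LYP-D3(BJ)/def2-SVP in the gas phase stands at 12.9 kcal/mol above the minimum at the reactant end of the path; C11-C8 is 1.89 Å long (bond order 0.44), C4-O3 is 2.00 Å long (0.29).

The point at 48% of that stretch is not the path's end: its energy stands 68.7 kcal/mol above the minimum at the product end of the path. The step has a -55.8 kcal/mol reaction energy in electronic energy between the minima at the two ends of the path at B3LYP-D3(BJ)/def2-SVP in the gas phase.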